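`CC(C)(C)/[N:2]=[CH:6]/[CH:3]=[N+:4]=[N-:1]`

A: Start at the nitrogen end of the drawing. A tert-butyl group sits on N2, and N2 is double-bonded to C6, which carries one hydrogen. C6 is joined to C3, which also carries one hydrogen and is the carbon of the diazo group, with N4 in the middle of that group and N1 at its end.

B: And the formal charges as drawn?

A: N4 bears the plus and N1 the minus. The whole step reads `CC(C)(C)/[N:2]=[CH:6]/[CH:3]=[N+:4]=[N-:1]>>CC(C)(C)[n:2]1[cH:6][cH:3][n:4][n:1]1`.

B: So N1 and N2 are the atoms that meet.

A: Yes. N2-N1 is the one new bond, and it closes a five-membered ring of N2, C6, C3, N4 and N1, with the tert-butyl group still on N2. Along the chain, C6-C3 gains double-bond character, while N2-C6 and N4-N1 lose bond order. As drawn, from left to right, this step is a ring closure of an alpha-diazoimine to a 1,2,3-triazole.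

B: Where do the geometries come from?

A: The saddle point and the minima on both sides were optimised at B3LYP-D3(BJ)/def2-SVP. Every other level here is a single point on those geometries.

B: Then two things are open. How high is the saddle point above the open chain, and how far does that number differ from level to level? In what terms do we count?

A: Here energies are given in electronic energy at B3LYP-D3(BJ)/def2-SVP in the gas phase, unless something else is named, and a barrier is counted from the reactant at its lowest located minimum.

B: Take the shifts before the barriers. What does PBE0-D3(BJ)/def2-SVP do?

A: Set against B3LYP-D3(BJ)/def2-SVP, PBE0-D3(BJ)/def2-SVP//B3LYP-D3(BJ)/def2-SVP moves the barrier, counted from the reactant at its lowest located minimum, by 0.3 kcal/mol, which counts as about the same, both in electronic energy in the gas phase.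

B: And ωB97X-D/def2-SVP?

A: Set against B3LYP-D3(BJ)/def2-SVP, ωB97X-D/def2-SVP//B3LYP-D3(BJ)/def2-SVP raises the barrier, counted from the reactant at its lowest located minimum, by 1.3 kcal/mol, both in electronic energy in the gas phase.

B: Now the barriers themselves, in the same order.

A: With the saddle point and the minima on both sides kept as optimised at B3LYP-D3(BJ)/def2-SVP, the barrier in electronic energy above the reactant at its lowest located minimum in the gas phase comes to 6.5 kcal/mol at B3LYP-D3(BJ)/def2-SVP, 6.8 kcal/mol at PBE0-D3(BJ)/def2-SVP and 7.8 kcal/mol at ωB97X-D/def2-SVP.

B: What about the two ends of the step, the open chain against the closed ring?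

A: The geometry's own level gives a reaction energy of -24.1 kcal/mol in electronic energy between the separate, relaxed molecules of the two sides at B3LYP-D3(BJ)/def2-SVP in the gas phase.

B: And the single points?

A: The first gives a reaction energy of -30.0 kcal/mol in electronic energy between the separate, relaxed molecules of the two sides at PBE0-D3(BJ)/def2-SVP//B3LYP-D3(BJ)/def2-SVP in the gas phase. The second gives a reaction energy of -30.1 kcal/mol in electronic energy between the separate, relaxed molecules of the two sides at ωB97X-D/def2-SVP//B3LYP-D3(BJ)/def2-SVP in the gas phase.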